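Before any number, what exactly is drawn? Here is the step: `CO[B:4](OC)[C@H:7]1[CH:1]=[CH:2][C:5](OC)=[CH:6]1>>CO[B:4](OC)[C@@H:1]1[CH:7]=[CH:6][C:5](OC)=[CH:2]1`. The molecule on each side is built on a five-membered carbon ring. On the left, boron B4 carries two methoxy groups and sits on C7, a ring carbon that also holds a hydrogen. The ring neighbours of C7 are C1 and C6. C1 bears a hydrogen and stands in a double bond to C2, and C6 stands in a double bond to C5, which carries a methoxy group of its own. Comparing the two sides, B4-C7 breaks and B4-C1 forms. C1-C2 drops to a single bond, C5-C6 drops to a single bond, C7-C6 rises to a double bond, and C2-C5 rises to a double bond.

As drawn, from left to right, this step is a [1,5]-sigmatropic shift of a boryl group around a cyclopentadiene ring. The two sides of this step are mirror images of one molecule, which a drawing without stereo marks does not show: the step is degenerate.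

How high is the saddle point? In what kind of energy is that height quoted, and from which zero is it counted? A sceptic wants those terms named before accepting any figure. To name them, unless something else is named, barriers are counted from the reactant at its lowest located minimum and given in electronic energy, in the gas phase, at ωB97M-V/def2-TZVP//B3LYP-D3(BJ)/def2-SVP. On those terms the calculation finds a barrier of 18.7 kcal/mol above the reactant at its lowest located minimum, in electronic energy at ωB97M-V/def2-TZVP//B3LYP-D3(BJ)/def2-SVP in the gas phase.

What does that figure leave out? Once zero-point energy is included, the step carries a barrier of 17.5 kcal/mol above the reactant at its lowest located minimum, in electronic energy with zero-point energy at ωB97M-V/def2-TZVP//B3LYP-D3(BJ)/def2-SVP in the gas phase. Going from electronic energy to electronic energy with zero-point energy at B3LYP-D3(BJ)/def2-SVP in the gas phase lowers the barrier, counted from the reactant at its lowest located minimum, by 1.2 kcal/mol. And in enthalpy? Here the step carries a barrier of 17.2 kcal/mol above the reactant at its lowest located minimum, in enthalpy at ωB97M-V/def2-TZVP//B3LYP-D3(BJ)/def2-SVP in the gas phase. Going from electronic energy to enthalpy at B3LYP-D3(BJ)/def2-SVP in the gas phase lowers the barrier, counted from the reactant at its lowest located minimum, by 1.5 kcal/mol. What does free energy make of the same saddle point? The calculation arrives at a barrier of 18.0 kcal/mol above the reactant at its lowest located minimum, in free energy (harmonic, 1 atm) at ωB97M-V/def2-TZVP//B3LYP-D3(BJ)/def2-SVP in the gas phase. Going from electronic energy to free energy (harmonic, 1 atm) at B3LYP-D3(BJ)/def2-SVP in the gas phase moves the barrier, counted from the reactant at its lowest located minimum, by 0.7 kcal/mol: the two values count as about the same. Do the low modes need separate attention? Treating them differently gives a barrier of 17.8 kcal/mol above the reactant at its lowest located minimum, in free energy (low modes after Grimme, 1 atm) at ωB97M-V/def2-TZVP//B3LYP-D3(BJ)/def2-SVP in the gas phase.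

One choice remains within free energy. A standard state fixes the pressure or concentration to which each species is referred, and for dissolved species that reference is a concentration. What happens on that reference? The harmonic treatment gives a barrier of 18.0 kcal/mol above the reactant at its lowest located minimum, in free energy (harmonic, 1 M) at ωB97M-V/def2-TZVP//B3LYP-D3(BJ)/def2-SVP in the gas phase. The treatment of low modes gives a barrier of 17.8 kcal/mol above the reactant at its lowest located minimum, in free energy (low modes after Grimme, 1 M) at ωB97M-V/def2-TZVP//B3LYP-D3(BJ)/def2-SVP in the gas phase.

From where, though, does the count begin? Everything so far starts at the reactant at its lowest located minimum. The minimum at the reactant end of the path is a starting point of its own, and from it the step has a barrier of 17.2 kcal/mol above the minimum at the reactant end of the path, in electronic energy at ωB97M-V/def2-TZVP//B3LYP-D3(BJ)/def2-SVP in the gas phase.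

Where does the step lead? The path ends with a reaction energy that comes to 3.7 kcal/mol between the minima at the two ends of the path, in electronic energy at ωB97M-V/def2-TZVP//B3LYP-D3(BJ)/def2-SVP in the gas phase. The calculation also reports a reaction energy that comes to 3.2 kcal/mol between the minima at the two ends of the path, in electronic energy at B3LYP-D3(BJ)/def2-SVP in the gas phase.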